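Which bonds change in the reaction `CC(=O)c1cccc([C:2]#[N+:3][S-:9])c1.Cl[C:8]#[CH:6]>>CC(=O)c1cccc(-[c:2]2[n:3][s:9][cH:6][c:8]2Cl)c1`, and how high is its barrier?

The carbon C2 of the nitrile sulfide carries an aryl ring, a benzene ring with an acetyl group meta to C2. C2 is triple-bonded to N3, which bears a formal positive charge, and N3 is bonded to the terminal S9, which bears a formal negative charge and has no further substituent. The alkyne has the triple bond C8-C6, with a chlorine on C8 and a hydrogen on C6.

The step drawn here, read from left to right, is a 1,3-dipolar cycloaddition of a nitrile sulfide to an alkyne.

The reacting ends of the nitrile sulfide are C2 and S9, with N3 between them, and the reacting atoms of the alkyne are C8 and C6. Two bonds form. C2-C8 joins the carbon that carries the aryl ring to the carbon that carries the chlorine, and S9-C6 joins the sulfur to the carbon that carries the hydrogen. No bond breaks. C2-N3 and C8-C6, each drawn as a triple bond in its reactant, remain as bonds between the same atoms in the product. The acetyl group takes no part in these changes and keeps its place on the aryl ring.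

The product `CC(=O)c1cccc(-[c:2]2[n:3][s:9][cH:6][c:8]2Cl)c1` contains one new ring, a five-membered isothiazole. In it C2 bears the aryl ring, C8 the chlorine and C6 the hydrogen, while N3 and S9 bear no formal charge.

Both barriers count from the separated molecules, at B3LYP-D3(BJ)/def2-SVP, with geometries and harmonic frequencies of that level, as ideal gases at 298.15 K and 1 atm each; in this class two molecules meet at the saddle point. Added here are the changes in zero-point energy and thermal enthalpy and the entropy term, which is minus the temperature times the change in entropy. This reaction's barrier: 7.7 kcal/mol in electronic energy, 19.0 kcal/mol in free energy; the correction is +11.3 kcal/mol. By itself the entropy term is +11.3 kcal/mol: two molecules that moved freely are one unit at the saddle point, and that motion is now vibration. Over 337 counted reactions of the class: a median of +12.0 kcal/mol, +10.6 kcal/mol to +13.8 kcal/mol for four in five; here it lies inside that range. A margin of 1.8 kcal/mol around the electronic barrier plus 12.0 kcal/mol took in at least four in five of these reactions: keep it for a further reaction. This reaction's own sum, 19.7 kcal/mol, misses the computed 19.0 kcal/mol by 0.7 kcal/mol: inside the margin.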